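On the board we have `C1C[C:9](=[CH2:5])[C:4](=[CH2:2])C1.C[C:1](c1ncco1)=[S:3]>>C[C@:1]1(c2ncco2)[CH2:5][C:9]2=[C:4](CCC2)[CH2:2][S:3]1`. Partner A is `[CH2:5]=[C:9]1CCC[C:4]1=[CH2:2]`, which bears C2, C4, C5 and C9, and partner B is `C[C:1](=[S:3])c1ncco1`, which bears C1 and S3. In partner A, the methylene ends C5 and C2 sit on the neighbouring ring carbons C9 and C4, in a five-membered ring of carbons. In partner B, C1 carries a methyl group and a five-membered ring holding nitrogen and oxygen, and S3 is double-bonded to C1.

The step drawn here, read from left to right, is a hetero-Diels-Alder reaction of a diene with a thiocarbonyl compound.

Two bonds form, C5-C1 and C2-S3. In the drawn product, C9-C4 rises to a double bond, while C5-C9, C4-C2 and C1-S3 each drops to a single bond. What do we meet on the way to that product? The path has a single stage. At the transition state the reacting atoms form a ring of six atoms, and the shape is endo.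

How long are the new bonds there? The optimised structure has 2.37 Å for C5-C1 and 2.37 Å for C2-S3 at the transition state. In the product we find C5-C1 measuring 1.54 Å at the product end of the path, with C2-S3 measuring 1.83 Å.

How far has each new bond come? By bond order is meant the Wiberg bond order in the IAO basis, by charge the IAO charge, at B3LYP-D3(BJ)/def2-SVP. The bond order of C5-C1 at the transition state, 0.29, is smaller than that of C2-S3, 0.42. C5-C1 stands at 29% of its change in bond order at the transition state, and C2-S3 stands at 41% of its change in bond order. Where between the two ends do we stand? On average the two forming bonds stand at 35% of their change in bond order, and this is an early transition state.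

Which partner gives electrons on the way there? Partner A has given up 0.18 e of charge at the transition state, and partner B has taken up 0.18 e of charge at the transition state. Which pairing of frontier orbitals lies closer? The gap from the HOMO of partner A to the LUMO of partner B at B3LYP-D3(BJ)/def2-SVP, 3.3 eV, is smaller than the gap from the HOMO of partner B to the LUMO of partner A at B3LYP-D3(BJ)/def2-SVP, 5.1 eV.

Now we turn to energies. The level is ωB97M-V/def2-TZVP//B3LYP-D3(BJ)/def2-SVP in the gas phase, the energies are given in electronic energy and a barrier is counted from the separated molecules, unless something else is named. What does it cost to bend each partner into shape? The electronic distortion energy of partner A at B3LYP-D3(BJ)/def2-SVP in the gas phase, 13.5 kcal/mol, is larger than that of partner B, 6.6 kcal/mol. What do the two bent partners get back from each other? They meet with an electronic interaction energy of -20.5 kcal/mol between the two distorted partners at the transition state at B3LYP-D3(BJ)/def2-SVP in the gas phase.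

How high is the climb, then? The calculation gives a 5.7 kcal/mol barrier at ωB97M-V/def2-TZVP//B3LYP-D3(BJ)/def2-SVP in the gas phase, in electronic energy, above the separated molecules. And where does the step end? It ends with a -44.5 kcal/mol reaction energy at ωB97M-V/def2-TZVP//B3LYP-D3(BJ)/def2-SVP in the gas phase, in electronic energy, between the separate, relaxed molecules of the two sides.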